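`C[Se@@:5](=[O:2])[CH2:6][CH2:8]C(F)(F)C(F)(F)F>>C[Se:5][OH:2].FC(F)(F)C(F)(F)[CH:8]=[CH2:6]`

`C[Se@@:5](=[O:2])[CH2:6][CH2:8]c1ccoc1>>C[Se:5][OH:2].c1cc([CH:8]=[CH2:6])co1`

Taken from left to right as drawn, each of the two reactions is a selenoxide syn elimination.

The pentafluoroethyl member and the 3-furyl member differ in one place: the group on C8, pentafluoroethyl in the one and 3-furyl in the other. On the left-hand side of each reaction stands one molecule, a selenoxide: Se5 carries a methyl group, the doubly bonded O2 and a two-carbon chain through C6, and that chain ends at C8, which bears H8 and the varied group. On the right-hand side stand two molecules. One, common to the two members, has Se5 bonded to a methyl group and to O2, with the former H8 on O2. The other is an alkene whose double bond joins C6 and C8. The right-hand side has a new H8-O2 bond. Gone are the H8-C8 bond and the C6-Se5 bond. C8-C6 rises to a double bond, and Se5-O2 drops to a single bond. The varied group stands directly on C8, an atom whose bonds change, on each side: on the left at the carbon that holds H8, on the right at the inner alkene carbon. The pentafluoroethyl member attaches it through a difluorinated carbon, the 3-furyl member through a ring carbon.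

Lower means more negative or less positive, and a lower member is named only where the two differ by more than 1.0 kcal/mol; reactants and products keep the structures optimised at B3LYP-D3(BJ)/def2-SVP, at whichever level their energy is computed; either member's reaction energy is a difference between the separate, relaxed molecules of the two sides: right-hand side less left-hand side; only the level changes; the reaction energies stay electronic and in the gas phase.

For the reaction energy at B3LYP-D3(BJ)/def2-SVP the calculation returns 5.2 kcal/mol for the pentafluoroethyl member and 0.8 kcal/mol for the 3-furyl member, so that the 3-furyl member lies 4.4 kcal/mol lower.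

At B3LYP-D3(BJ)/def2-TZVP, 4.5 kcal/mol is computed as the reaction energy of the pentafluoroethyl member, 0.4 kcal/mol as that of the 3-furyl member; the two differ by 4.1 kcal/mol, with the 3-furyl member the lower.

The difference, the 3-furyl member's reaction energy less the pentafluoroethyl member's, is itself a reaction energy: that of a formal exchange, the 3-furyl member's reaction run forwards and the pentafluoroethyl member's run backwards.

The pentafluoroethyl member's reaction energy shifts by -0.7 kcal/mol between B3LYP-D3(BJ)/def2-SVP and B3LYP-D3(BJ)/def2-TZVP; the 3-furyl member's shifts by -0.4 kcal/mol; that takes the difference from -4.4 kcal/mol to -4.1 kcal/mol: a change of 0.3 kcal/mol.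

The count for this class covers 76 pairs built from 80 reactions: a reaction energy shifts by 0.5 kcal/mol in the median, a difference by 0.3 kcal/mol (sizes only); eight in ten differences change by 1.1 kcal/mol at most; for the 55 pairs that can be ranked at B3LYP-D3(BJ)/def2-SVP, the ranking at B3LYP-D3(BJ)/def2-TZVP is the same in 48, reversed in none and too close to call in 7; this pair was itself counted for the class.

For one more pair from the class, estimate the difference at B3LYP-D3(BJ)/def2-TZVP by the one at B3LYP-D3(BJ)/def2-SVP; eight times out of ten the two lie within 1.1 kcal/mol; the ranking is kept in 48 of 55 ranked pairs; a difference changes by 0.3 kcal/mol in the median, a reaction energy on its own shifts by 0.5 kcal/mol: more, though not twice as much; the 1.1 kcal/mol reflects how the differences scatter, not how accurate either level is.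

For this pair the rule is off by 0.3 kcal/mol, a miss within the 1.1 kcal/mol that covers eight pairs in ten; the 3-furyl member stays the lower member, at B3LYP-D3(BJ)/def2-SVP and at B3LYP-D3(BJ)/def2-TZVP.

How often such an estimate holds was counted on some computed cases of the class; for further cases it may hold less often.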